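Question: for the rearrangement `CN(C[O:8][CH:7]=O)[CH:3]=[O:5]>>CN1C[O:8][CH:3]1[O:5][CH:7]=O`, where along the path do the bonds change, where does the transition state lie, and what does the climb cost?

Start with the drawn structures. The reactant `CN([CH:3]=[O:5])C[O:8][CH:7]=O` has a nitrogen that carries three groups: a methyl group, a formyl group made of C3 and its doubly bonded oxygen O5, and a methylene group. That methylene carbon is bonded to O8, and O8 is bonded to the formate carbon C7, which has its own carbonyl oxygen. In the product `CN1C[O:8][CH:3]1[O:5][CH:7]=O` the nitrogen, the methylene carbon, O8 and C3 make up a ring of four atoms, and C3 carries the formate group through O5. Reading one drawing against the other, C3-O8 forms, C7-O5 forms, C7-O8 breaks, and C3-O5 drops to a single bond. The reacting atoms C3, O5, C7 and O8 form a ring of four atoms at the transition state.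

What would one expect from the structures alone? The forecaster reasoned that the product gives up the stabilisation of the amide group and turns a trigonal carbon into a tetrahedral one inside a small ring, so it should sit high above the reactant. The transition state of such a step was expected to be late. The forecaster thought that O5 would attack C7 as the opening event and that C7 would take on tetrahedral character before O8 is released. It reasoned that C7-O5 would therefore change before C7-O8, and that ring closure between O8 and C3 would come at the end. The path was expected to run in two stages through one transition state: an addition of oxygen to the carbonyl carbon, then bond exchange and ring closure. The forecaster also expected a costly four-centre exchange and named a value for the barrier.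

Now the calculation, followed from the reactant end. Two conventions apply throughout: the level is B3LYP-D3(BJ)/def2-SVP in the gas phase and the energies are given in electronic energy, unless something else is named; a barrier is counted from the minimum at the reactant end of the path; and bond orders are Wiberg bond orders in the IAO basis. The thing to look at near the start is how O5 stands to C7 while O8 is still attached: 1% into the stretch of the path in which the bonds change, the electronic energy at B3LYP-D3(BJ)/def2-SVP in the gas phase stands at 10.5 kcal/mol above the minimum at the reactant end of the path; C3-O8 is 2.73 Å long (bond order 0.00), C7-O5 is 2.27 Å long (0.07), C7-O8 is 1.37 Å long (1.00). Next comes the question of sequence among the three bonds. For the ring-closing bond the calculation is clear: along the path C7-O5 changes before C3-O8, and along the path C7-O8 changes before C3-O8. On the two bonds at C7, the blind forecast that C7-O5 would change before C7-O8 along the path stays open: the calculation does not settle it. As to the number of stages, the forecast that the path would run in two stages does not hold: the path has a single stage.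

Where is the top of the path? In the computed profile the transition state lies at 67% of the stretch of the path in which the bonds change. The blind forecast that the transition state would be late holds: judged by how far the bond changes have come, the transition state is late. The height of that point comes out as a 75.7 kcal/mol barrier in electronic energy above the minimum at the reactant end of the path at B3LYP-D3(BJ)/def2-SVP in the gas phase. A single-point energy on the same geometry gives a 74.8 kcal/mol barrier in electronic energy above the minimum at the reactant end of the path at ωB97M-V/def2-TZVP//B3LYP-D3(BJ)/def2-SVP in the gas phase. With regard to the height, the blind forecast of 49.0 kcal/mol for the barrier in electronic energy above the minimum at the reactant end of the path at B3LYP-D3(BJ)/def2-SVP in the gas phase came out 26.7 kcal/mol too low.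

What remains is the product end, where the ring atoms O8 and C3 and the transferred formyl carbon C7 are the ones to inspect: 100% into the stretch of the path in which the bonds change, the electronic energy at B3LYP-D3(BJ)/def2-SVP in the gas phase stands at 47.3 kcal/mol above the minimum at the reactant end of the path; C3-O8 is 1.42 Å long (bond order 0.94), C7-O5 is 1.39 Å long (0.96), C7-O8 is 2.44 Å long (0.03).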